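Student: How high is the barrier when `C=[CH2:4]` and `C[C:8](=O)[O:9]O` swap partners to give `CC=O` and `C=COO`, and what does the saddle point look like?

Tutor: Let me begin with what somebody said who saw only the drawn structures. The forecaster thought at once of a four-centre exchange of sigma bonds, with nothing at hand to help it. The forecaster reasoned that two strong bonds would have to be traded inside a tight four-membered ring. It reasoned that the vinylic bond to hydrogen should be among the strongest of its kind, and that the acyl-oxygen bond should be strengthened by the neighbouring carbonyl group. Some relief might come from the carbonyl carbon, which the forecaster pictured as able to accept H4 with hydride character. Further relief might come from the pi bond of ethene leaning on O9. Even so, the forecaster expected a very high barrier.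

On the geometry, the forecaster assumed that the transferring hydrogen would sit between its two carbons. C8-H4 should therefore be longer than a normal bond yet partly bonding. The forecaster expected O9-C4 to be fairly advanced, because O9 would have to leave C8 and be caught by C4. With both forming bonds well developed and a product side that it expected to lie above the reactants, the forecaster concluded that the transition state would be late.

Before the numbers, read the drawing yourself. The labelled reaction is `C=[CH2:4].C[C:8](=O)[O:9]O>>C[CH:8]=O.C=[CH:4][O:9]O`. H4 sits on the vinylic carbon C4 in the reactant and on the carbonyl carbon C8 in the product. O9 is bonded to C8 in the peracid and to C4 in the hydroperoxide. Two bonds form, C8-H4 and O9-C4. Two bonds break, C4-H4 and C8-O9. At the transition state the reacting atoms H4, C4, O9 and C8 make a ring of four atoms.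

The energies are electronic energies at B3LYP-D3/TZVP in the gas phase, each side as the set optimised it, each molecule on its own: the energies and the saddle point come from the RGD1 data set, which assigned the saddle point to this reaction with a trained classifier and reports no path followed from it at a DFT level. Ours are the bond orders (Wiberg, IAO basis) and the IAO charges, at B3LYP-D3(BJ)/def2-SVP on the set's geometries.

Take the hydrogen side of the ring to begin with. The optimised saddle point has C8-H4 measuring 1.59 Å at the transition state. The forecast of 1.40 Å for C8-H4 is 0.19 Å shorter than the calculated value. The bond that H4 gives up appears as C4-H4 measuring 1.20 Å.

Now the oxygen side. Here the structure shows O9-C4 measuring 1.62 Å. For this heavy-atom contact, the forecast of 1.75 Å for O9-C4 is 0.13 Å longer than the calculated value and counts as a hit. Next to it in the ring we find C8-O9 measuring 1.98 Å.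

The bond orders tell how much bonding goes with these distances. On the hydrogen side: C8-H4 stands at 26% of its change in bond order, and C4-H4 stands at 31% of its change in bond order. On the oxygen side: O9-C4 stands at 63% of its change in bond order, and C8-O9 stands at 70% of its change in bond order. Set side against side, O9-C4 is further along than C8-H4 at the transition state, and C8-O9 is further along than C4-H4 at the transition state. On average the four forming and breaking bonds stand at 48% of their change in bond order at the transition state. On the place of the saddle point between the two sides: the blind forecast that the transition state would be late does not hold: this is a central transition state.

That leaves your question about the energies. The calculation gives a reaction energy that comes to 19.3 kcal/mol. For the way back it has a reverse barrier of 66.5 kcal/mol above the separate products. In the forward direction there is a barrier above the separate reactants that comes to 85.8 kcal/mol. The blind forecast of 90.0 kcal/mol for the barrier lies 4.2 kcal/mol over the calculated value.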